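`[cH:2]1[cH:6][n:4][n:10][cH:7][n:1]1.CC(=O)N(C)[CH:8]=[CH2:3]`

Look first at the atoms that will react. In the six-membered ring, C7 stands between N10 and N1, and C6 has N4 on one side and C2 on the other. In the alkene, C8 carries the amide nitrogen with its methyl and acetyl groups, and C3 is a bare methylene end. Now you can write the whole step: `[cH:2]1[cH:6][n:4][n:10][cH:7][n:1]1.CC(=O)N(C)[CH:8]=[CH2:3]>>CC(=O)N(C)[C@H:8]1[C@@H:6]2[CH:2]=[N:1][C@@H:7]([N:10]=[N:4]2)[CH2:3]1`. The step drawn here, read from left to right, is a Diels-Alder reaction of an azine with an alkene or allene. What must change? Two bonds form, C6-C8 and C7-C3. C8-C3 drops to a single bond, and N4-N10 rises to a double bond.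

How hard should this be? The forecaster reasoned that the amide nitrogen would push electron density onto C3. The forecaster judged that the acetyl group would temper this donation. It thought that a ring with no further withdrawing groups would be a modest partner, and it concluded that the pairing would be activated but not extreme.

And the energy of the whole step? One would expect a gain from trading two pi bonds for two sigma bonds. The forecaster reasoned that the ring would give up some stabilisation, and it expected the new bicycle to cost something as well. The forecaster concluded that the adduct should end up well below the separated molecules.

Now the height of the barrier. The setting, unless another is named: electronic energy, ωB97M-V/def2-TZVP//B3LYP-D3(BJ)/def2-SVP, the gas phase, with a barrier measured from the separated molecules. The calculation gives a barrier that comes to 19.8 kcal/mol in electronic energy above the separated molecules at ωB97M-V/def2-TZVP//B3LYP-D3(BJ)/def2-SVP in the gas phase. The blind forecast of 21.0 kcal/mol for the barrier in electronic energy above the separated molecules at ωB97M-V/def2-TZVP//B3LYP-D3(BJ)/def2-SVP in the gas phase turned out 1.2 kcal/mol too high, which counts as a hit.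

Is that the one number you can quote for this saddle point? Keep the saddle point and change the kind of energy. Next on the ladder comes a barrier that comes to 21.5 kcal/mol in electronic energy with zero-point energy above the separated molecules at ωB97M-V/def2-TZVP//B3LYP-D3(BJ)/def2-SVP in the gas phase. Enthalpy brings a barrier that comes to 20.8 kcal/mol in enthalpy above the separated molecules at ωB97M-V/def2-TZVP//B3LYP-D3(BJ)/def2-SVP in the gas phase. Turn to free energy and you find a barrier that comes to 34.7 kcal/mol in free energy (harmonic, 1 atm) above the separated molecules at ωB97M-V/def2-TZVP//B3LYP-D3(BJ)/def2-SVP in the gas phase.

What is a standard state? For a free energy of dissolved molecules, it is the agreed concentration at which each species is counted, where a gas would have an agreed pressure. On that footing you read a barrier that comes to 32.8 kcal/mol in free energy (harmonic, 1 M) above the separated molecules at ωB97M-V/def2-TZVP//B3LYP-D3(BJ)/def2-SVP in the gas phase.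

Now keep the geometries and change the method. With the saddle point and the minima on both sides kept as optimised at B3LYP-D3(BJ)/def2-SVP, the barrier in electronic energy above the separated molecules in the gas phase comes to 15.5 kcal/mol at B3LYP-D3(BJ)/def2-SVP, 14.6 kcal/mol at B3LYP-D3(BJ)/6-31G(d), 17.0 kcal/mol at M06-2X/6-311+G(d,p), 17.7 kcal/mol at ωB97X-D/def2-SVP and 19.8 kcal/mol at ωB97M-V/def2-TZVP.

Last, surround the molecules with a continuum and ask again. The barrier, counted from the separated molecules, rises by 1.7 kcal/mol on the way from the gas phase into the SMD (solvation model based on density) continuum model of toluene, at B3LYP-D3(BJ)/def2-SVP, in electronic energy. The barrier, counted from the separated molecules, rises by 1.1 kcal/mol on the way from the gas phase into the SMD (solvation model based on density) continuum model of acetonitrile, at B3LYP-D3(BJ)/def2-SVP, in electronic energy.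

Where does the step lead? The path has a -6.1 kcal/mol reaction energy in electronic energy between the minima at the two ends of the path at ωB97M-V/def2-TZVP//B3LYP-D3(BJ)/def2-SVP in the gas phase. The step has a -13.8 kcal/mol reaction energy in electronic energy between the separate, relaxed molecules of the two sides at ωB97M-V/def2-TZVP//B3LYP-D3(BJ)/def2-SVP in the gas phase. The blind forecast of -19.0 kcal/mol for the reaction energy in electronic energy between the separate, relaxed molecules of the two sides at ωB97M-V/def2-TZVP//B3LYP-D3(BJ)/def2-SVP in the gas phase turned out 5.2 kcal/mol too low.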